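Study notes on one step, for later: `CNC(=O)[C@H:8]([CH3:2])[O:9][C:5](SC)=[S:1]>>CNC(=O)[CH:8]=[CH2:2].CS[C:5](=[O:9])[SH:1]`.

The forecaster's first thought was that S1 should act as an internal base and take H2 off C2 in one cyclic motion. The step drawn here, read from left to right, is a Chugaev elimination. Reading the drawing: H2-S1 forms, H2-C2 breaks and C8-O9 breaks. C2-C8 rises to a double bond, O9-C5 rises to a double bond and C5-S1 drops to a single bond. The atoms S1, C5, O9, C8, C2 and H2 make up the ring of six atoms at the transition state.

Next came the height of the climb. The forecaster reasoned that the amide group on C8 would be electron withdrawing. It argued that this group would disfavour positive charge on C8 as C8-O9 loosens. The forecaster assumed that the carbon-oxygen cleavage would run slightly ahead of the hydrogen transfer. An electron-poor C8 should therefore raise the barrier by a modest amount. Conjugation of the new double bond with the amide carbonyl should recover part of that penalty in the s-cis arrangement. H2 sits on an unactivated methyl group, and the forecaster reasoned that no extra acidity would help. It concluded that the barrier should end up somewhat above that of an ordinary secondary alkyl analogue.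

On the geometry, the forecaster reasoned that soft, large sulfur would accept the hydrogen with a long bond. It expected H2-S1 to stay longer than H2-C2 at the transition state. The forecaster judged that both bond changes would be about midway along. It concluded that the transition state would be central.

Now the calculation. The saddle point has a single imaginary frequency of 400i cm-1, with an angle H2-C2-C8-O9 of 10° at the transition state. Start at the carbon that gives up the hydrogen: the optimised structures have an H2-C2 distance of 1.10 Å at the reactant end of the path and an H2-C2 distance of 1.23 Å at the transition state. The forecast of 1.35 Å for H2-C2 came out 0.12 Å too long.

Then the sulfur side, where the path ends with an H2-S1 distance of 1.35 Å at the product end of the path and passes through an H2-S1 distance of 1.85 Å at the transition state. The forecast of 1.65 Å for H2-S1 came out 0.20 Å too short.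

The third bond in the ring goes from a C8-O9 distance of 1.45 Å at the reactant end of the path to a C8-O9 distance of 2.16 Å at the transition state.

How far has each bond got at the saddle point? The bond orders are of Wiberg's kind, in the IAO basis and the charges are IAO charges, at B3LYP-D3(BJ)/def2-SVP. The three bonds that form or break come out with an H2-S1 bond order of 0.29 at the transition state, an H2-C2 bond order of 0.61 and a C8-O9 bond order of 0.26. Around the rest of the ring stand a C2-C8 bond order of 1.34, an O9-C5 bond order of 1.50 and a C5-S1 bond order of 1.31. In terms of progress, H2-S1 has covered 30% of the way to its product bond order. Likewise, H2-C2 has covered 36% of the way to its product bond order. For the carbon-oxygen bond, C8-O9 has covered 71% of the way to its product bond order. Over the set, the three forming and breaking bonds have made 46% of their change in bond order on average. The blind forecast that the transition state would be central holds: the transition state is central. At the transition state, C8-O9 is further along than H2-S1, and C8-O9 is further along than H2-C2 at the transition state. Overall, along the path the bonds change in one stage.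

Last, the energies. The level is ωB97M-V/def2-TZVP//B3LYP-D3(BJ)/def2-SVP in the gas phase and the energies are given in electronic energy, unless something else is named; a barrier is counted from the minimum at the reactant end of the path. Between the ends of the path, the calculation has a reaction energy of 8.0 kcal/mol in electronic energy between the minima at the two ends of the path at ωB97M-V/def2-TZVP//B3LYP-D3(BJ)/def2-SVP in the gas phase. For the climb itself, with the saddle point and the minima on both sides kept as optimised at B3LYP-D3(BJ)/def2-SVP, the barrier in electronic energy above the minimum at the reactant end of the path in the gas phase comes to 34.7 kcal/mol at B3LYP-D3(BJ)/def2-SVP, 35.4 kcal/mol at B3LYP/6-31G(d), 45.4 kcal/mol at M06-2X/6-31G(d), 39.0 kcal/mol at ωB97X-D/6-311+G(d,p) and 42.3 kcal/mol at ωB97M-V/def2-TZVP. The blind forecast of 34.0 kcal/mol for the barrier in electronic energy above the minimum at the reactant end of the path at ωB97M-V/def2-TZVP//B3LYP-D3(BJ)/def2-SVP in the gas phase came out 8.3 kcal/mol too low.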